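`Fc1cccc([C:2]([C:1]2=[C:5]([CH3:8])CCC2)=[O:7])c1>>Fc1cccc(/[C:2](=[C:1]2\CCC[C:5]2=[CH2:8])[OH:7])c1`

`N#Cc1ccc([C:2]([C:1]2=[C:5]([CH3:8])CCC2)=[O:7])cc1>>N#Cc1ccc(/[C:2](=[C:1]2\CCC[C:5]2=[CH2:8])[OH:7])cc1`

As drawn, from left to right, either reaction is a [1,5] sigmatropic shift of hydrogen from a methyl group, cis to the carbonyl group, to the oxygen of an enone or enal, giving a dienol.

The 3-fluorophenyl member and the 4-cyanophenyl member share one core: a five-membered carbon ring with a double bond between C1 and C5. C5 carries a methyl group, whose carbon is C8. C1 carries the carbonyl carbon C2, with its oxygen O7. Each starting material is an aryl ketone with its carbonyl group on one end of the ring alkene and the methyl group on the other end.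

In both reactions the hydrogen H8 moves from the methyl carbon to the carbonyl oxygen: H8-C8 breaks and H8-O7 forms. The double and single bonds along the chain swap places: C8-C5 rises to a double bond, C5-C1 drops to a single bond, C1-C2 rises to a double bond, and C2-O7 drops to a single bond.

The one thing changed is the aryl group on C2. In the 3-fluorophenyl member it is a benzene ring with a fluorine meta to C2. In the 4-cyanophenyl member it is a benzene ring with a cyano group para to C2. That ring is bonded directly to C2, an atom in the reacting chain, and its own bond to C2 neither forms nor breaks. The fluorine and the cyano group stand further off, out on the ring.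

Each product is a dienol. Its five-membered ring bears a methylene group at C5 and, at C1, an exocyclic double bond to C2, which holds the new hydroxyl group and the untouched aryl group.

For either member a barrier is the height above the reactant at its lowest located minimum; both levels use one set of geometries, optimised at B3LYP-D3(BJ)/def2-SVP; at 1.0 kcal/mol or less a gap counts as too close to call; electronic energy and the gas phase apply to every barrier here.

The barriers at B3LYP/def2-SVP are 27.8 kcal/mol for the 3-fluorophenyl member and 26.6 kcal/mol for the 4-cyanophenyl member: the two lie 1.2 kcal/mol apart, and the 4-cyanophenyl member has the lower barrier.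

The 3-fluorophenyl member's barrier stands at 28.1 kcal/mol and the 4-cyanophenyl member's at 26.8 kcal/mol at B3LYP-D3(BJ)/def2-SVP; the gap is 1.3 kcal/mol, and the lower barrier is the 4-cyanophenyl member's.

The change from B3LYP/def2-SVP to B3LYP-D3(BJ)/def2-SVP moves the 3-fluorophenyl member's barrier by +0.3 kcal/mol and the 4-cyanophenyl member's by +0.2 kcal/mol; the gap, the 4-cyanophenyl member's barrier less the 3-fluorophenyl member's, goes from -1.2 kcal/mol to -1.3 kcal/mol: a move of 0.1 kcal/mol.

With 148 pairs of 120 reactions of this class counted, a barrier's move has a median size of 0.3 kcal/mol, a gap's move one of 0.1 kcal/mol, and eight of ten gaps move by no more than 0.5 kcal/mol; 57 of the pairs have a gap that is called at B3LYP/def2-SVP: at B3LYP-D3(BJ)/def2-SVP the order is kept in 47 of these, turned round in none and too close to call in 10; this pair is among those counted.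

Where a further pair of the class comes in, the estimate of the gap at B3LYP-D3(BJ)/def2-SVP is the gap at B3LYP/def2-SVP, to within 0.5 kcal/mol in eight cases of ten; a barrier by itself moves by 0.3 kcal/mol in the median, at least twice as far as a gap (0.1 kcal/mol); these numbers leave aside how near either level comes to the truth.

For this pair the gap's move is 0.1 kcal/mol: within the 0.5 kcal/mol that covers eight cases of ten; and the order stands: the lower barrier is the 4-cyanophenyl member's at B3LYP/def2-SVP and at B3LYP-D3(BJ)/def2-SVP.

How often such an estimate holds was counted on some computed cases of the class; for further cases it may hold less often.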